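How high is the barrier of this step, and what does its transition state look like?

Start with what the forecaster could see, and what not. It had the structures, the bonds that change, the level and the medium, and it saw no number from the calculation. The reaction is `FC(F)(F)c1cccc([C@H:7]([CH2:6][CH:5]=[CH2:1])[CH:9]=[CH2:2])c1>>FC(F)(F)c1cccc(/[CH:7]=[CH:9]/[CH2:2][CH2:1][CH:5]=[CH2:6])c1`. The step drawn here, read from left to right, is a Cope rearrangement.

Read the drawing slowly. C7 carries the aryl ring with its trifluoromethyl group, a vinyl group made of C9 and C2, and the methylene C6. C6 is bonded to C5, and C5 carries the double bond C1-C5. C1-C2 forms and C6-C7 breaks. C5-C6 and C7-C9 each rise to a double bond, while C1-C5 and C9-C2 each drop to a single bond. The product carries the aryl ring on the new double bond C7-C9. The six atoms C1, C5, C6, C7, C9 and C2 make the ring in which all this happens, and at the transition state they lie roughly as in the boat form of cyclohexane.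

The forecaster reasoned that the boat would sit above a chair in energy. It reasoned that the aryl ring on C7 would stabilize partial radical character at that carbon. That should loosen the structure and should stretch both the breaking and the forming bond. The forecaster expected C6-C7 to be stretched somewhat beyond where C1-C2 would stand. It also expected conjugation in the product to make the step clearly downhill. Such a pull and a loose structure should give a transition state neither very early nor very late. The forecaster concluded that the transition state would be central, and it guessed a barrier and a length for each of the two bonds.

Now to the calculation. One convention covers the energies: unless the sentence names something else, read every energy as free energy (low modes after Grimme, 1 atm) at ωB97M-V/def2-TZVP on geometries from B3LYP-D3(BJ)/def2-SVP in the gas phase and every barrier as measured from the minimum at the reactant end of the path. As for the climb, keeping the structures of the saddle point and of the minima on both sides as B3LYP-D3(BJ)/def2-SVP gave them, the barrier in free energy (low modes after Grimme, 1 atm) above the minimum at the reactant end of the path in the gas phase is 33.3 kcal/mol at B3LYP-D3(BJ)/def2-SVP, 34.8 kcal/mol at B3LYP/6-31G(d), 40.3 kcal/mol at M06-2X/6-31G(d), 42.5 kcal/mol at ωB97X-D/6-311+G(d,p) and 42.5 kcal/mol at ωB97M-V/def2-TZVP. The blind forecast of 38.0 kcal/mol for the barrier in free energy (low modes after Grimme, 1 atm) above the minimum at the reactant end of the path at ωB97M-V/def2-TZVP//B3LYP-D3(BJ)/def2-SVP in the gas phase proved 4.5 kcal/mol too low. For the step as a whole, the calculation has a reaction energy that comes to -4.3 kcal/mol between the minima at the two ends of the path, in free energy (low modes after Grimme, 1 atm) at ωB97M-V/def2-TZVP//B3LYP-D3(BJ)/def2-SVP in the gas phase.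

Next comes the geometry. Take the forming bond: the optimised structure has C1-C2 at 1.55 Å at the product end of the path and C1-C2 at 2.34 Å at the transition state. The forecast of 2.15 Å for C1-C2 proved 0.19 Å too short. The breaking bond goes from C6-C7 at 1.56 Å at the reactant end of the path to C6-C7 at 2.28 Å at the transition state. On this bond, the forecast of 2.30 Å for C6-C7 proved 0.02 Å too long, which counts as a hit. The guess that C6-C7 would be stretched beyond C1-C2 did not hold: C1-C2 is slightly the longer at the transition state.

The look of the transition state needs bond orders, and here by bond order is meant the Wiberg bond order in the IAO basis, by charge the IAO charge, at B3LYP-D3(BJ)/def2-SVP. The two bonds that form and break show a bond order of 0.32 for C1-C2 at the transition state and a bond order of 0.35 for C6-C7. Within the ring, the new double bonds stand with a bond order of 1.47 for C5-C6 and a bond order of 1.39 for C7-C9. The old double bonds stand with a bond order of 1.51 for C1-C5 and a bond order of 1.54 for C9-C2. The path has a single stage, and along the path C6-C7 changes before C1-C2. C1-C2 stands at 33% of its change in bond order at the transition state, and C6-C7 stands at 63% of its change in bond order. On average the two forming and breaking bonds stand at 48% of their change in bond order. The blind forecast that the transition state would be central holds: the transition state is central.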